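In `N#Cc1ccccc1COc1c(Cl)cc(Cl)[c:4]c1N(C[CH:1]=[CH2:9])C(=O)c1ccc(O)nc1>>N#Cc1ccccc1COc1c(Cl)cc(Cl)[c:4]2c1N(C(=O)c1ccc(O)nc1)C[C@@H:1]2[CH2:9]`, the bond to be made is C1-C4, and no bond is drawn as broken. C4 is the ring carbon of the reactant with the open valence. One of its neighbours carries a chlorine atom, and the other carries the amide nitrogen. The ring position beside that nitrogen-bearing carbon holds the ether oxygen of a cyanobenzyl group. The nitrogen bears the allyl group, whose inner alkene carbon is C1 and whose terminal carbon is C9, and also the carbonyl group of a hydroxypyridine ring. Of the two alkene carbons, the drawing joins C1 to C4, and C9 stands outside the new ring. C9-C1 turns into a single bond, and C9 in the product is a methylene carbon with an open valence. The step is an attack of an aryl radical on an allyl group that makes a five-membered ring.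

How long are C1-C4 and C9-C1 at the transition state, compared with the structures on either side? The alkene bond opens the comparison with a C9-C1 distance of 1.33 Å at the path's start. Next comes C1-C4 measuring 2.32 Å in the transition structure, alongside C9-C1 measuring 1.34 Å in the transition state. The closed ring then shows C1-C4 at 1.52 Å in the path's last minimum, with C9-C1 of length 1.48 Å in the path's last minimum.

How high is the barrier to this closure, and where does the step finish? For the energies, the zero is the minimum on the reactant side, with gas-phase electronic energy. The neural network potential OrbMol v2 gave both energies and geometries. The computation finds a barrier of 1.3 kcal/mol. The step closes with a reaction energy that comes to -34.6 kcal/mol from start to end of the path. The barrier comes from one starting conformer. The potential was trained to match ωB97M-V in def2-TZVPD.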